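Look at the groups on the reacting atoms in `C[C:5]#[N+:4][N-:7][C:3](c1ccccc1F)=[CH2:1]>>C[C:5]1=[N:4][N:7]=[C:3](c2ccccc2F)[CH2:1]1`: C5 carries a methyl group, C1 is a methylene end with two hydrogens, and C3, its partner in the double bond, carries an ortho-fluorophenyl group. The step drawn here, read from left to right, is a 1,5-electrocyclisation of an N-vinyl nitrile imine. What is the molecule on the left, then? You have an open chain of five atoms, running C1, C3, N7, N4, C5, with C3-C1 drawn double and C5-N4 drawn triple. Where are the formal charges? N4 bears the positive one and N7 the negative one. And what is the molecule on the right? It is a five-membered ring of three carbons and two nitrogens bonded to each other, and you will find no formal charge anywhere on it. Which bond is new? C5-C1 forms, and it joins the two ends of the chain, so the ring closes. Which bond is gone? You can search the drawing, and no link between two atoms is lost. What you do see is a change of drawn bond type: C3-C1 drops to a single bond, N7-C3 rises to a double bond, and C5-N4, triple on the left, is a double bond on the right.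

Reaction energies are differences between the reactant and the product, each at its lowest located minimum; the comparison is of electronic energies in the gas phase; one set of geometries, optimised at B3LYP-D3(BJ)/def2-SVP, serves both levels. This step's reaction energy reads -48.4 kcal/mol at M06-2X/def2-TZVP and -53.9 kcal/mol at ωB97M-V/def2-TZVP; that is a shift of -5.5 kcal/mol. Among the 133 steps counted for this class, the shift has its median at -5.8 kcal/mol; -6.5 kcal/mol to -5.1 kcal/mol holds eight of ten; among those counted, this step lies inside that span. As to a further step of the class, take 5.8 kcal/mol off its reaction energy at M06-2X/def2-TZVP to estimate the one at ωB97M-V/def2-TZVP, allowing 0.7 kcal/mol, that span's farthest reach from its median; it is the shift's spread that the margin measures: how near either level comes to the true value is another matter. On this step: -48.4 kcal/mol less 5.8 kcal/mol gives -54.2 kcal/mol, against -53.9 kcal/mol at ωB97M-V/def2-TZVP, a gap of 0.3 kcal/mol, inside the margin.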